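The groups on and next to the reacting atoms can be read off the step as drawn: `C[N+:6]([B-:3](F)(F)[CH2:2][C:9](C1CCC1)=[CH2:5])=[CH2:4]>>C[N:6]([B:3](F)F)[CH2:4][CH2:5][C:9](C1CCC1)=[CH2:2]`. As drawn, from left to right, this step is a transfer of the allyl group from boron to the imine carbon within the adduct of an allylborane with an imine, over a ring of six, giving an aminoborane. In the reactant, B3 carries two fluorines and a formal negative charge, and its carbon substituent is the methylene C2. N6, bonded to B3, carries a formal positive charge, a methyl group and a double bond to the methylene carbon C4. C2 is attached to C9, which bears a cyclobutyl ring and a double bond to the terminal methylene C5. The new carbon-carbon bond C5-C4 forms between the two methylene ends, and C2-B3 breaks. C5-C9 drops to a single bond, C9-C2 rises to a double bond, and N6-C4 drops to a single bond. The product `[CH2:2]=[C:9]([CH2:5][CH2:4][N:6](C)[B:3](F)F)C1CCC1` is free of formal charges: N6 now carries the methyl group, B3 and C4 by single bonds, B3 is a neutral boron with two fluorines, and C2 is the terminal methylene of the new double bond at C9. On geometries from B3LYP-D3(BJ)/def2-SVP throughout: electronic energies in the gas phase, with barriers from the reactant at its lowest located minimum. The barrier of this step: 6.6 kcal/mol at M06-2X/def2-TZVP; 7.1 kcal/mol at ωB97M-V/def2-TZVP; the move, +0.5 kcal/mol. The moves of 192 steps computed alike in its class have the median +0.9 kcal/mol; eight of ten are found in the span from +0.5 kcal/mol to +1.2 kcal/mol: this step lies at the lower edge of that span. For a next step of this class computed alike, add the class's median to its barrier at M06-2X/def2-TZVP and allow 0.4 kcal/mol either way for the barrier at ωB97M-V/def2-TZVP: in eight of ten cases or more a counted step stayed within the allowance. If nothing is added, this step's barrier at M06-2X/def2-TZVP is 0.5 kcal/mol off the one at ωB97M-V/def2-TZVP; after the median is added the sum, 7.5 kcal/mol, stands 0.4 kcal/mol away, within the allowance. This step is itself among the 192 steps counted.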